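What can be trusted before any number arrives? Only the drawn structures, so they come here at the start. In `C/[CH:1]=[CH:8]/N` a carbon-carbon double bond joins C1 and C8; C1 carries a methyl group and C8 carries the amino group. In `C[C:2](=[NH:4])[CH3:6]` the carbon C2 is doubly bonded to the nitrogen N4 and carries two methyl groups, one of which is C6, with one of its hydrogens called H6 here. Each molecule brings one double bond, and three channels are drawn from this pair.

Channel 1 is drawn as `C/[CH:1]=[CH:8]/N.C[C:2](=[NH:4])[CH3:6]>>C[C:2]([NH:4][CH:1](C)[CH2:8]N)=[CH2:6]`. N4-C1 forms, H6-C8 forms and C6-H6 breaks. C6-C2 rises to a double bond, while C2-N4 and C8-C1 drop to single bonds. At the transition state the reacting atoms form a ring of six atoms.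

Channel 2 is drawn as `C/[CH:1]=[CH:8]/N.C[C:2](C)=[NH:4]>>C[C:2]1(C)[NH:4][CH:8](N)[CH:1]1C`. C2-C1 forms and N4-C8 forms, while C8-C1 and C2-N4 drop to single bonds. Channel 3 is drawn as `C/[CH:1]=[CH:8]/N.C[C:2](C)=[NH:4]>>C[C:2]1(C)[NH:4][C@@H:1](C)[C@@H:8]1N`. C2-C8 forms and N4-C1 forms, and the same two bonds drop to single bonds. In each of these two channels the reacting atoms form a ring of four atoms at the transition state. The pairing is what differs: N4 meets the carbon with the amino group in channel 2, and the carbon with the methyl group in channel 3.

What do the drawings leave open? How far has each new bond come at its saddle point, how high is each barrier, and does the reaction energy go along with it?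

How far a bond has come needs a measure, and here the bond orders are of Wiberg's kind, in the IAO basis, at B3LYP-D3(BJ)/def2-SVP on the data set's geometries. Take the ring of six atoms. The optimised structure has H6-C8 at 1.35 Å and N4-C1 at 2.09 Å and C6-H6 at 1.43 Å at the transition state of channel 1. On how far each bond has come: H6-C8 has made 51% of its change in bond order, N4-C1 has made 42% of its change in bond order, and C6-H6 has made 56% of its change in bond order.

Then comes the pairing of N4 with C8. The geometry has C2-C1 at 1.97 Å and N4-C8 at 2.27 Å at the transition state of channel 2. How far have these bonds come? C2-C1 has made 50% of its change in bond order, and N4-C8 has made 23% of its change in bond order.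

And the pairing of N4 with C1 in the other ring of four atoms? The computed structure has C2-C8 at 2.09 Å and N4-C1 at 2.08 Å at the transition state of channel 3. Here too the shares can be asked for: C2-C8 has made 38% of its change in bond order, and N4-C1 has made 32% of its change in bond order.

What has to be known next is the height of each barrier. Unless something else is named, an energy here is an electronic energy at B3LYP-D3/TZVP in the gas phase, and a barrier is counted from the separate reactants, each as the data set optimised it on its own. The energies are the RGD1 data set's own, at B3LYP-D3/TZVP; the set assigned each saddle point to its reaction with a trained classifier and reports no path followed from any of them at a DFT level; bond orders and charges are ours, at B3LYP-D3(BJ)/def2-SVP on the data set's geometries. In rising order of the barrier in electronic energy at B3LYP-D3/TZVP in the gas phase (above the separate reactants, each as the data set optimised it on its own): channel 1, 41.8 kcal/mol; channel 2, 53.3 kcal/mol; channel 3, 73.4 kcal/mol.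

Which channel does the calculation single out? Channel 1 has the smallest barrier of the channels told here. How wide are the gaps? The barrier in electronic energy at B3LYP-D3/TZVP in the gas phase (above the separate reactants, each as the data set optimised it on its own) of channel 2 lies 11.5 kcal/mol above that of channel 1. Beside it stands a second gap: the barrier in electronic energy at B3LYP-D3/TZVP in the gas phase (above the separate reactants, each as the data set optimised it on its own) of channel 3 lies 31.6 kcal/mol above that of channel 1.

Where does each saddle point stand within its own step? The transition state of channel 1 is central, the transition state of channel 2 is early, and the transition state of channel 3 is early.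

One quantity remains to be asked for, the reaction energies: in rising order of the reaction energy in electronic energy at B3LYP-D3/TZVP in the gas phase (between the molecules of the two sides, each as the data set optimised it on its own): channel 1, -8.2 kcal/mol; channel 2, -5.1 kcal/mol; channel 3, -2.0 kcal/mol. Does the reaction energy go along with the barrier here? Among the three channels, the reaction energy rises with the barrier in electronic energy at B3LYP-D3/TZVP in the gas phase.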